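The forecaster's first thought on seeing `C[Si](C)(C)O[CH2:1]/[CH:5]=[CH:7]\[CH:6]=[CH2:8]` next to `C[Si](C)(C)O/[CH:1]=[CH:5]/[CH:7]=[CH:6]\[CH3:8]` is that a hydrogen should wander from one end of a five-carbon chain to the other. Let us put the bookkeeping on the board for ourselves. H1 sits on C1, the carbon that also carries the silyloxy oxygen. The H1-C1 bond breaks, and the H1-C8 bond forms at the terminal methylene carbon. Along the chain, C1-C5 rises to a double bond and C5-C7 drops to a single bond. Further on, C7-C6 rises to a double bond and C6-C8 drops to a single bond. That is all the drawing tells us.

Now the reasoning that came with it. The forecaster reasoned that the product should lie clearly below the reactant, because the oxygen lone pair would then stand in conjugation with the diene and the terminal methylene would become an internal alkene bearing a methyl group. From that driving force it inferred that the transition state should sit on the reactant side. The breaking bond to C1 was therefore expected to be stretched by a smaller amount than the forming bond to C8 still had to close. On the height of the barrier, the forecaster thought that the silyloxy group would stabilise partial positive character developing at C1, since the migrating hydrogen would carry some hydride-like character toward C8. It reasoned that this should bring the barrier under that of the parent hydrocarbon shift.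

We turn to the computed saddle point, and we begin with the geometry around the hydrogen. On the side where H1 arrives, the optimised structure has an H1-C8 distance of 1.44 Å at the transition state. Concerning this forming contact, the forecast of 1.50 Å for H1-C8 is 0.06 Å longer than the calculated value and counts as a hit. On the side that H1 leaves, we start from an H1-C1 distance of 1.11 Å at the reactant end of the path, and the saddle point shows an H1-C1 distance of 1.42 Å at the transition state. The forecast of 1.34 Å for H1-C1 is 0.08 Å shorter than the calculated value and counts as a hit.

The vibration that carries the system over the top comes next on our board. There is a single imaginary frequency of 1575i cm-1, and of the stretching of the two forming and breaking bonds in the imaginary mode, H1-C1 makes up 52%.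

Lengths are one way to ask how far the hydrogen has come, and bond orders are another. A word on definitions: by bond order is meant the Wiberg bond order in the IAO basis, by charge the IAO charge, at B3LYP-D3(BJ)/def2-SVP. With that settled, H1-C8 stands at 47% of its change in bond order at the transition state, and H1-C1 stands at 51% of its change in bond order. Along the carbon chain we find C1-C5 with a bond order of 1.30 and C5-C7 with a bond order of 1.48. The other pair reads as C7-C6 with a bond order of 1.44 and C6-C8 with a bond order of 1.40. The calculation also assigns a synchronicity of 0.96 at the transition state. As to where on the path the saddle point lies, the blind forecast that the transition state would be early does not hold: the transition state is central.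

That leaves the energies, and we fix the convention before we write any of them down: energies are given in electronic energy at PBE0-D3(BJ)/def2-TZVP//B3LYP-D3(BJ)/def2-SVP in the gas phase, unless something else is named, and a barrier is counted from the minimum at the reactant end of the path. Between the two ends, the computation yields a reaction energy of -6.9 kcal/mol in electronic energy between the minima at the two ends of the path at PBE0-D3(BJ)/def2-TZVP//B3LYP-D3(BJ)/def2-SVP in the gas phase. We also ask what a surrounding medium does to the climb. For the polar medium, going from the gas phase to the SMD (solvation model based on density) continuum model of acetonitrile at B3LYP-D3(BJ)/def2-SVP, in electronic energy, moves the barrier, counted from the reactant at its lowest located minimum, by 0.2 kcal/mol, which counts as about the same. For the height itself we have several functionals on one set of geometries. One of them gives a barrier of 29.3 kcal/mol in electronic energy above the minimum at the reactant end of the path at B3LYP-D3(BJ)/def2-TZVP//B3LYP-D3(BJ)/def2-SVP in the gas phase. Another gives a barrier of 29.7 kcal/mol in electronic energy above the minimum at the reactant end of the path at ωB97X-D/def2-SVP//B3LYP-D3(BJ)/def2-SVP in the gas phase. At our reference level we write on the board a barrier of 26.6 kcal/mol in electronic energy above the minimum at the reactant end of the path at PBE0-D3(BJ)/def2-TZVP//B3LYP-D3(BJ)/def2-SVP in the gas phase. For this height, the blind forecast of 30.0 kcal/mol for the barrier in electronic energy above the minimum at the reactant end of the path at PBE0-D3(BJ)/def2-TZVP//B3LYP-D3(BJ)/def2-SVP in the gas phase lies 3.4 kcal/mol over the calculated value.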